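The bonds to be made and broken in `C[C:1]#[N+:4][N-:5][C:9](c1ccccc1Cl)=[C:7](C)[CH3:10]>>C/[CH:1]=[N:4]/[N:5]=[C:9](/c1ccccc1Cl)[C:7](C)=[CH2:10]` are H10-C1, which forms, and H10-C10, which breaks.

As drawn, from left to right, this step is a [1,6] shift of hydrogen from a methyl group, cis to the dipole on the far carbon of the vinyl group, to the nitrile carbon of an N-vinyl nitrile imine, giving an azine.

This shift is one of two rival steps of this nitrile imine, and this calculation does not show it to beat the other, ring closure to a 4H-pyrazole.

What does the reactant look like at its reacting atoms? The reactant `C[C:1]#[N+:4][N-:5][C:9](=[C:7](C)[CH3:10])c1ccccc1Cl` is the nitrile imine. C1 carries a methyl group and no hydrogen, and it is drawn with a triple bond to N4. N4 bears a formal positive charge and N5 a formal negative charge. C9, bonded to N5, carries a phenyl ring with chlorine in the ortho position and is drawn with a double bond to C7. C7 bears two methyl groups. One of them is C10, a carbon with three hydrogens, H10 among them.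

What does the product look like at those same atoms? The product `[CH2:10]=[C:7](C)/[C:9](=[N:5]\[N:4]=[CH:1]\C)c1ccccc1Cl` is the azine, and no atom in it bears a formal charge. H10 has passed from C10 to C1. C1 now holds the former H10 and a methyl group, and C10 holds two hydrogens.

Which other drawn bonds differ between the two sides? C10-C7 rises to a double bond, which makes C10 a methylene end. C7-C9 drops to a single bond. C9-N5 rises to a double bond. N4-C1 is drawn triple in the reactant and double in the product.

A reaction energy is the difference between the reactant and the product, each at its lowest located minimum; the geometries come from B3LYP-D3(BJ)/def2-SVP and stay the same at both levels; all energies are electronic energies in the gas phase.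

The reaction energy of this step is -17.4 kcal/mol at B3LYP-D3(BJ)/def2-SVP, -25.3 kcal/mol at ωB97M-V/def2-TZVP: the reaction energy shifts by -7.9 kcal/mol.

Within the class, over 99 counted steps, shifts run from -8.6 kcal/mol to -5.9 kcal/mol in eight cases of ten, with a median of -7.2 kcal/mol; this step, one of those counted, lies inside that span.

On a further step of the class, its reaction energy at B3LYP-D3(BJ)/def2-SVP less 7.2 kcal/mol stands for the one at ωB97M-V/def2-TZVP, with a margin of 1.4 kcal/mol, that span's farthest reach from its median; the margin tells how well the one level can stand in for the other in this class, not how accurate either is.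

On this step: -17.4 kcal/mol less 7.2 kcal/mol gives -24.6 kcal/mol, where ωB97M-V/def2-TZVP gives -25.3 kcal/mol, 0.7 kcal/mol away, inside the margin; the rule aside, 7.9 kcal/mol separates the value at B3LYP-D3(BJ)/def2-SVP from the value at ωB97M-V/def2-TZVP.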